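Read the groups off this reaction with me: `NC(N)[NH:1][C:8](=O)[CH3:9]>>NC(N)[N:1]=[C:8]=O.[CH4:9]`. N1 carries H1, the carbonyl carbon C8 and a carbon bearing two amino groups and one hydrogen, while C8 carries a doubly bonded oxygen and the methyl carbon C9. A class here gathers steps in which the same bonds change; in this step a carbon-hydrogen bond forms, a carbon-carbon bond breaks, a hydrogen-nitrogen bond breaks and a carbon-nitrogen single bond becomes a double bond; its fellow members are steps that start from one molecule, from two public data sets, recomputed here. In the steps of one class the same bonds change and the same ones share an atom; the members have at most 9 non-hydrogen atoms.

What is the starting molecule, then? You have a single molecule, an amide: the acetyl group, C8 with its oxygen and C9, stands on N1, and N1 links it to the carbon with the two amino groups. Which bonds change, and between which atoms? Four of them, all among N1, H1, C8 and C9. N1-H1 breaks, and C9-H1 forms. C9-C8 breaks as well, and N1-C8 rises to a double bond. At the saddle point, these four reacting atoms form a ring of four atoms. What do you have at the product end? Two molecules. One is methane, where C9 now bears the former H1. The other is an isocyanate, where C8 has double bonds to N1 and to its oxygen, and N1 bears no hydrogen.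

B3LYP-D3(BJ)/def2-SVP, gas phase, for energies, geometries and harmonic frequencies alike; in this class one molecule passes through the saddle point, and both barriers count from the minimum at the reactant end of the path. At absolute zero the vibrations still hold energy, the zero-point energy; its change up to the saddle point corrects the electronic barrier. This step's barrier goes from 84.3 kcal/mol in electronic energy to 78.5 kcal/mol with zero-point energy: by -5.8 kcal/mol. Over 163 counted steps of the class: a median correction of -5.1 kcal/mol, -6.6 kcal/mol to -3.5 kcal/mol for four in five; this step's correction lies inside that range. Taking 5.1 kcal/mol off the electronic barrier of each of these steps gave the one with zero-point energy to within 1.6 kcal/mol in at least four cases in five: the margin to keep. For this step the median correction gives 79.2 kcal/mol, the computed barrier 78.5 kcal/mol: a gap of 0.7 kcal/mol, inside the margin.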